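The structures of `CC(C)C/[C:7]([CH:9]=[CH2:6])=[CH:4]/[CH:2]=[C:3]=O>>CC(C)C[C:7]1=[CH:9][CH2:6][C:3](=O)[CH:2]=[CH:4]1` are the starting point of this case, and the groups on and next to the reacting atoms can be read from them. The step drawn here, read from left to right, is a six-electron ring closure of a dienylketene to a cyclohexa-2,4-dienone. On the left stands the open-chain dienylketene `[CH2:6]=[CH:9]/[C:7](=[CH:4]\[CH:2]=[C:3]=O)CC(C)C`. C3 is the central carbon of the ketene unit: it is doubly bonded to oxygen and to C2, and it bears no hydrogen. C6 is the methylene end of a vinyl group, joined through C9 to C7. C7 carries the isobutyl group, and C4 and C2 link C7 to the ketene unit. On the right stands the cyclic dienone `CC(C)C[C:7]1=[CH:9][CH2:6][C:3](=O)[CH:2]=[CH:4]1`, a ring of six carbons in the order C3, C6, C9, C7, C4, C2, with C3 as its ketone carbon. The new bond is C3-C6, which closes the ring, and no bond is drawn as broken. C3-C2 drops to a single bond, as do C4-C7 and C9-C6. C2-C4 rises to a double bond, and so does C7-C9. Both levels are run on one set of geometries, from B3LYP-D3(BJ)/def2-SVP; all energies are electronic energies in the gas phase; by reaction energy is meant the difference between the reactant and the product, each at its lowest located minimum. This step's reaction energy is -24.8 kcal/mol at M06-2X/def2-TZVP and -27.3 kcal/mol at ωB97M-V/def2-TZVP: a shift of -2.5 kcal/mol. Over 127 counted steps of this class, the median shift is -2.3 kcal/mol, with eight of ten between -3.1 kcal/mol and -1.8 kcal/mol; among those counted, this step lies inside that span. For a further step of this class, the estimate of the reaction energy at ωB97M-V/def2-TZVP is the value at M06-2X/def2-TZVP less 2.3 kcal/mol; the margin is 0.8 kcal/mol, as far as that span reaches from the median; that margin is on the change of level alone. On this step: -24.8 kcal/mol less 2.3 kcal/mol gives -27.1 kcal/mol, against -27.3 kcal/mol at ωB97M-V/def2-TZVP; the difference, 0.2 kcal/mol, is inside the margin.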